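`N#C[C:8]1(C#N)[CH2:2][N:9]1c1ccc(Br)cc1`

A: The bonds to settle are C8-C2 and N9-C2, in `N#C[C:8]1(C#N)[CH2:2][N:9]1c1ccc(Br)cc1>>N#C[C-:8](C#N)[N+:9](c1ccc(Br)cc1)=[CH2:2]`.

B: Which of the two is broken, and what is made?

A: C8-C2 breaks. N9-C2 rises to a double bond. No new bond forms between atoms that were apart, so this is one molecule going to one molecule with the same atoms.

B: What does the reactant look like?

A: It holds a three-membered ring of two carbons and one nitrogen. C8 bears two cyano groups, C2 is a methylene carbon with its two hydrogens, and N9 bears the bromophenyl group, with the bromine para to the nitrogen.

B: So the ring opens at its carbon-carbon edge, and the nitrogen keeps both of its ring bonds?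

A: Yes. The product has no three-membered ring, and its chain runs C2, N9, C8. C2 is now a terminal methylene carbon doubly bound to N9.

B: What about formal charges on the right of the arrow?

A: N9 carries a formal plus and C8 a formal minus, and the molecule as a whole stays neutral, as it is on the left.

B: Count the neighbours for me.

A: C8 and C2 each go from four neighbours to three, and N9 has three neighbours on both sides.

B: Does any hydrogen move?

A: None does. C2 keeps its two, and the aryl ring keeps its four.

B: Then how high is the saddle point between the two ends?

A: No structure was relaxed in a solvent: each number there rests on single points at the gas-phase geometries and is set against the gas phase; energies are electronic, at B3LYP-D3(BJ)/def2-SVP, the barrier counted from the minimum at the reactant end of the path; 0.5 kcal/mol or less counts as about the same.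

B: The calculation finds for this step a barrier of 24.5 kcal/mol in the gas phase.

A: In the conductor-like model acetonitrile lowers the barrier by 1.9 kcal/mol and toluene lowers it by 0.9 kcal/mol.

B: The two cyano groups stay on C8 on both sides of the arrow.

A: In SMD acetonitrile lowers the barrier by 1.8 kcal/mol and toluene lowers it by 1.2 kcal/mol.

B: The bromophenyl group stays on N9 on both sides of the arrow.

A: The conductor-like model and SMD lie within 0.5 kcal/mol of each other in the barrier, for each solvent.

B: The carbon-bromine bond is drawn the same on both sides.

A: Charges are IAO charges.

B: The labelled atoms are C8, the carbon with the two cyano groups, C2, the methylene carbon, and N9, the nitrogen with the bromophenyl group; C8-C2 breaks and N9-C2 rises to a double bond.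

A: Signs aside, the labelled atoms bear 0.15 e less charge at the transition state than at the reactant end of the path. Take 100 steps computed alike whose labelled atoms bear over 0.10 e less charge, signs aside, at the transition state: acetonitrile in the conductor-like model lowers the barrier in 31 of them, leaves it about the same in 35 and raises it in 34; this step is among the 31 with the lower barrier; in SMD acetonitrile lowers this step's barrier. This step's gas-phase barrier is better taken from ωB97M-V/def2-TZVP, which on the same geometries gives 32.6 kcal/mol.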